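In `CCNC(=O)c1cc(-c2sc(-c3cccnc3)nc2[C@@H]2CCC[N@H+:1]2[C@@](C)(Oc2ccccc2)[O-:5])n[nH]1.c1ccc[c:10](=[O:4])[nH:2]1>>c1cc(O[C@@]([N:1]2[C@@H](CCC2)c2nc(-c3cnccc3)sc2-c2cc([nH]n2)C(NCC)=O)(C)[OH:5])ccc1.c1c[c:10]([OH:4])[n:2]cc1` the bonds to make are O5-H2 and H1-O4, and the bonds to break are N1-H1 and N2-H2. The step is a proton relay via 2-pyridone which converts a zwitterionic tetrahedral adduct into the neutral one.

Start with the substrate. It holds a saturated five-membered ring. The ring nitrogen is N1, which bears H1 and a formal plus charge. N1 is bonded to a carbon that also carries a methyl group, a phenoxy group and O5, and O5 bears a formal minus charge. So N1 and O5 sit on either side of that one carbon. In the pyridone, N2 bears H2, and its ring neighbour C10 carries O4 as a carbonyl oxygen. Between the two drawings, H2 goes from N2 to O5 and H1 goes from N1 to O4. O4-C10 turns into a single bond. In the products both formal charges are gone, N1 is a neutral ring nitrogen, and O4 is a hydroxyl oxygen.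

Two hydrogens have to change partners, so the open questions are plain. At the saddle point, does H2 sit nearer N2 or nearer O5? And does H1 sit nearer N1 or nearer O4?

The reactant side has N1-H1 measuring 1.05 Å in the path's first minimum and N2-H2 at 1.05 Å at the reactant end. The computation returns O5-H2 of length 1.15 Å and H1-O4 at 1.46 Å and N1-H1 at 1.12 Å and N2-H2 at 1.36 Å at the saddle. The product side has O5-H2 measuring 0.99 Å at the end of the path and H1-O4 at 0.99 Å at the path's product end.

Lengths are one measure, and a chemist also wants to see the bonding itself. Now to the bonds: Wiberg bond orders come from GFN2-xTB. Around H2 the optimised structure has a bond order of 0.52 for O5-H2 in the transition state and a bond order of 0.35 for N2-H2. Around H1 it has a bond order of 0.67 for N1-H1 and a bond order of 0.21 for H1-O4. The pyridone's carbon-oxygen bond, drawn double on the left and single on the right, comes in with a bond order of 1.37 for O4-C10.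

How high is the climb, and where does the step finish? Gas-phase electronic energy is meant, measured from the path's first minimum, unless said otherwise; at the reactant end the molecules form a single complex. Both energies and geometries rest on a neural network potential named OrbMol v2. The step comes out with a barrier of 4.7 kcal/mol. The calculation closes it with a -3.6 kcal/mol reaction energy, from start to end of the path, the products staying together as one complex. The barrier comes from one initial conformer. The potential was built to copy ωB97M-V with def2-TZVPD. A fit to DFT on similar steps lowered the energy of the saddle point by three tenths of a kcal/mol.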